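`C[Si](C)(C)[C:2]([CH2:9][C@@H:6](F)[CH:8]=[CH2:3])=[CH2:7]`

Two groups mark the reactant. A trimethylsilyl group sits on C2, which is doubly bonded to C7 and singly bonded to C9. A fluorine atom sits on C6, which is bonded to C9 and to C8. C8 is doubly bonded to C3, and C3 and C7 are both methylene ends that carry no substituent. The step as drawn is `C[Si](C)(C)[C:2]([CH2:9][C@@H:6](F)[CH:8]=[CH2:3])=[CH2:7]>>C[Si](C)(C)[C:2](=[CH2:9])[CH2:7][CH2:3]/[CH:8]=[CH:6]\F`. The reacting atoms run as a chain from C7 through C2, C9, C6 and C8 to C3. Across this chain, C3-C7 forms and C6-C9 breaks. C2-C7 drops to a single bond, and so does C3-C8, while C9-C2 and C8-C6 each rise to a double bond. The step drawn here, read from left to right, is a Cope rearrangement.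

From these structures the forecaster reasoned that the silyl group should have only a mild effect on the barrier, since it stands at neither bond that forms or breaks. The forecaster judged the fluorine on C6 to be the substituent that matters. It reasoned that the electron-withdrawing fluorine would weaken the breaking bond. The forecaster expected both groups to trim the barrier slightly. The forecaster expected the two bonds to change together, with a small asymmetry at most. A transition state roughly midway between the two ends was expected, which would make it central. The forecaster pictured a single smooth stage with no intermediate.

What follows is electronic energy at B3LYP-D3(BJ)/def2-SVP in the gas phase, with each barrier counted from the minimum at the reactant end of the path, wherever nothing else is named. Bond orders are Wiberg bond orders in the IAO basis. The atoms to watch on the climb are C3 and C7 on the forming side and C6 and C9 on the breaking side. 25% into the stretch of the path in which the bonds change, the electronic energy at B3LYP-D3(BJ)/def2-SVP in the gas phase stands at 20.5 kcal/mol above the minimum at the reactant end of the path; C3-C7 is 2.29 Å long (bond order 0.18), C6-C9 is 1.70 Å long (0.85).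

Where does the transition state lie? 53% of the stretch of the path in which the bonds change lies before the transition state. The saddle point has the chair shape, with the reacting atoms in a ring of six atoms. C3-C7 and C6-C9 are again the bonds to read. 53% into the stretch of the path in which the bonds change, the electronic energy at B3LYP-D3(BJ)/def2-SVP in the gas phase stands at 32.2 kcal/mol above the minimum at the reactant end of the path; C3-C7 is 2.03 Å long (bond order 0.51), C6-C9 is 2.01 Å long (0.50).

How far have C3-C7 and C6-C9 come by this point? The blind forecast that the transition state would be central holds: the two forming and breaking bonds have made 51% of their change in bond order at the transition state, on average: by that measure (under 40% early, over 60% late) it is central; where it lies on the way, in per cent of the stretch, is another measure. Do the two bonds change together or one after the other? The blind forecast that the two bonds would change together along the path is left without a verdict here. Bond by bond, C3-C7 has made half of its change by 52% of the stretch of the path in which the bonds change, and C6-C9 has made half of its change by 54% of that stretch. Turning to the form of the path, the blind forecast that the path would run in one stage holds: the path runs in one stage.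

How high is the saddle point? The calculation gives a barrier of 37.1 kcal/mol above the minimum at the reactant end of the path, in electronic energy at ωB97M-V/def2-TZVP//B3LYP-D3(BJ)/def2-SVP in the gas phase. The path's own figure is a barrier of 32.2 kcal/mol above the minimum at the reactant end of the path, in electronic energy at B3LYP-D3(BJ)/def2-SVP in the gas phase. The blind forecast of 31.0 kcal/mol for the barrier in electronic energy above the minimum at the reactant end of the path at B3LYP-D3(BJ)/def2-SVP in the gas phase turned out 1.2 kcal/mol too low, which counts as a hit.

At 53% of the stretch of the path in which the bonds change, the path is not yet at its end: the energy there lies 31.4 kcal/mol above the minimum at the product end of the path. The step has a 0.8 kcal/mol reaction energy between the minima at the two ends of the path, in electronic energy at B3LYP-D3(BJ)/def2-SVP in the gas phase.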